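What does a nitrile sulfide form with an alkyne that bears a formyl group, which bonds change on the way, and how high is the barrier of the step?

Start with the groups on the reacting atoms of `Clc1ccc([C:9]#[N+:4][S-:7])cc1` and `C[C:1]#[C:3]C=O`. In `Clc1ccc([C:9]#[N+:4][S-:7])cc1`, C9 bears a para-chlorophenyl group and is tied by a triple bond to N4, which carries the formal positive charge; N4 holds S7, the terminal atom, which carries the formal negative charge. In `C[C:1]#[C:3]C=O`, the triple bond joins C1 and C3: C1 bears a methyl group and C3 bears the formyl group. One partner thus presents a three-atom chain with C9 and S7 at its ends, and the other presents a two-atom unit, C3 and C1, whose ends are unequal: one carries the methyl group, the other the formyl group.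

The ends can pair in two ways. The product `C[c:1]1[s:7][n:4][c:9](-c2ccc(Cl)cc2)[c:3]1C=O` settles which one: C9-C3 forms, so the carbon with the aryl group comes to stand beside the carbon with the formyl group, and S7-C1 forms, so sulfur comes to stand beside the carbon with the methyl group. The product is a five-membered ring of one sulfur, one nitrogen and three carbons, an isothiazole, with the aryl group, the formyl group and the methyl group on its three carbons in a row. The nitrogen-sulfur bond stays in place and ends up inside this ring. C9-N4 and C3-C1, each drawn as a triple bond in its partner, are ring bonds in the product. The formyl group and the chlorine-bearing ring are drawn unchanged on both sides, and no atom leaves, so the product holds every atom of both partners.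

How high is the barrier of this step? No structure was relaxed in a solvent: each number there rests on single points at the gas-phase geometries and is set against the gas phase; energies are electronic, at B3LYP-D3(BJ)/def2-SVP, the barrier counted from the complex of the two partners; 0.5 kcal/mol or less counts as about the same. The calculation gives this step a barrier of 15.1 kcal/mol in the gas phase. Acetonitrile raises the barrier by 0.5 kcal/mol in the conductor-like model and raises it by 1.0 kcal/mol in SMD: the first counts as about the same as in the gas phase. Toluene raises the barrier by 0.2 kcal/mol in the conductor-like model and raises it by 1.0 kcal/mol in SMD: the first counts as about the same as in the gas phase. In the conductor-like model the barrier comes out about the same in acetonitrile and in toluene: 0.3 kcal/mol apart. The charges are IAO charges. The labelled atoms are C9, N4 and S7 of the chain and C3 and C1 of the alkyne as drawn: C9-C3 and S7-C1 form, and C9-N4 and C3-C1 are the triple bonds that become ring bonds in the product. At the transition state the labelled atoms bear about as much charge, signs aside, as at the reactant end of the path. Of every 100 steps computed alike whose labelled atoms bear about as much charge, signs aside, at the transition state, acetonitrile in the conductor-like model lowers the barrier in 48, leaves it about the same in 35 and raises it in 17: this step is one of the 35 with about the same barrier; in SMD acetonitrile raises this step's barrier.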